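`C1CCC([C@@H:2]([CH:4]=[CH2:8])[S:6][C:3]#[N:1])C1>>C1CCC(/[CH:2]=[CH:4]/[CH2:8][N:1]=[C:3]=[S:6])C1`

`C1CC1[C@@H:2]([CH:4]=[CH2:8])[S:6][C:3]#[N:1]>>C1CC1/[CH:2]=[CH:4]/[CH2:8][N:1]=[C:3]=[S:6]`

Each of the two reactions drawn here, read from left to right, is a [3,3]-sigmatropic rearrangement of an allylic cyanate or thiocyanate to an isocyanate or isothiocyanate.

One thing differs between the two drawings: the ring on C2, with five carbons in the cyclopentyl member and three carbons in the cyclopropyl member. The rest of the drawing is identical, so the chemistry can be written once for both. Each reactant is a secondary allylic thiocyanate. C2 is a stereocentre carrying the ring, a hydrogen, the vinyl group C4-C8 and the sulfur S6; S6 also carries the cyano group, with C3 triple-bonded to N1. In both members, N1-C8 forms and S6-C2 breaks. Elsewhere, C3-S6 rises to a double bond, C2-C4 rises to a double bond, C4-C8 drops to a single bond, and N1-C3 goes from a triple to a double bond. N1, C3, S6, C2, C4 and C8 make up a ring of six atoms at the transition state. The changed group is attached directly to C2, an atom of the breaking S6-C2 bond. The products are allylic isothiocyanates: the nitrogen end N1 is bound to the methylene carbon C8, C2-C4 is a trans alkene, and the ring stays on C2, now an alkene carbon.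

The barriers are given at B3LYP-D3(BJ)/def2-SVP, in the gas phase, all of them; which barrier is the lower is said only for gaps over 1.0 kcal/mol; the two barriers have the same kind of zero: the reactant at its lowest located minimum; both kinds of energy rest on the geometries computed at B3LYP-D3(BJ)/def2-SVP, and the harmonic frequencies are computed there too; a free energy here means 298.15 K and an ideal gas at 1 atm for every molecule.

For the cyclopentyl member the barrier in electronic energy is 16.3 kcal/mol, for the cyclopropyl member it is 14.2 kcal/mol: the two lie 2.1 kcal/mol apart, and the cyclopropyl member has the lower barrier.

The cyclopentyl member comes to a barrier of 17.1 kcal/mol in free energy, the cyclopropyl member to one of 14.9 kcal/mol; the cyclopropyl member's is the lower by 2.2 kcal/mol.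

The barriers move by +0.8 kcal/mol for the cyclopentyl member and by +0.7 kcal/mol for the cyclopropyl member between electronic energy and free energy; the cyclopropyl member's barrier less the cyclopentyl member's makes a gap of -2.1 kcal/mol before the change and of -2.2 kcal/mol after, a move of 0.1 kcal/mol.

Among 206 counted pairs that 148 reactions of the class form, the same change of the kind of energy moves a barrier by 0.6 kcal/mol in the median and a pair's gap by 0.4 kcal/mol, sizes without sign; eight of ten gaps move by 1.1 kcal/mol or less; the order that is called in electronic energy, in 141 pairs, stands in free energy in 125, is turned round in none and is too close to call in 16; this pair is among those counted.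

For a further pair of this class, the gap in free energy is usually found within 1.1 kcal/mol of the gap in electronic energy; a barrier by itself moves by 0.6 kcal/mol in the median, more than a gap (0.4 kcal/mol) but less than twice as far; what is counted is what the change of the kind of energy does to a pair's gap, not the error of the harmonic treatment.

This pair's gap moves by 0.1 kcal/mol, within the allowance of 1.1 kcal/mol; the order of the two holds, with the cyclopropyl member the lower in electronic energy as in free energy.

How often such an estimate holds was counted on some computed cases of the class; for further cases it may hold less often.

B3LYP-D3(BJ)/def2-SVP puts the electronic barriers too low: on the same geometries ωB97M-V/def2-TZVP gives 24.8 kcal/mol for the cyclopentyl member and 23.5 kcal/mol for the cyclopropyl member.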